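Take this reaction and begin with which groups sit where: `CC[C:8](=[O:6])/[CH:5]=[C:3](/C)[O:1][C:4](=O)N(C)C>>CC/[C:8]([O:6][C:4](=O)N(C)C)=[CH:5]/[C:3](C)=[O:1]`. What sits on C8? An ethyl group, the doubly bonded oxygen O6, and C5, which carries one hydrogen. What sits on C3? A methyl group, a double bond to C5, and the singly bonded oxygen O1. O1 in turn holds C4, the carbon of a dimethylcarbamoyl group: C4 has its own doubly bonded oxygen and a dimethylamino nitrogen. So you can trace a chain of five atoms, O1, C3, C5, C8 and O6, with an oxygen at each end, and on the left of the arrow C4 hangs on one of those ends.

Now look to the right of the arrow. Where is C4? It stands on O6, and O1 is the doubly bonded oxygen of a ketone at C3, beside the methyl group. The dimethylcarbamoyl group has passed from one oxygen of the chain to the other. You can count the changes yourself. O6-C4 forms and O1-C4 breaks, so one bond forms and one bond breaks. Along the chain, C8-C5 rises to a double bond and C3-O1 rises to a double bond. O6-C8 drops to a single bond, and C5-C3 drops to a single bond.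

Is the product simply the reactant again? No: the ketone carbon bears an ethyl group on the left and a methyl group on the right, so the two structures are isomers. One molecule goes in, one comes out, and neither side carries a formal charge. How high is the pass between them?

Energies are electronic, at B3LYP-D3(BJ)/def2-SVP; the barrier is counted from the minimum at the reactant end of the path; each number in a solvent rests on single points at the gas-phase geometries and is set against the gas phase; 0.5 kcal/mol or less counts as about the same. For this passage of C4 from O1 to O6, the calculation gives a barrier of 21.2 kcal/mol in the gas phase. The conductor-like model raises the barrier by 0.5 kcal/mol in acetonitrile and raises it by 0.3 kcal/mol in toluene: both count as about the same as in the gas phase. SMD raises the barrier by 0.1 kcal/mol in acetonitrile and lowers it by 0.1 kcal/mol in toluene: both count as about the same as in the gas phase. For each solvent the two continuum models, the conductor-like one and SMD, give barriers within 0.5 kcal/mol of each other. The charges are IAO charges. The labelled atoms are O1, C3, C5, C8 and O6 of the chain and the carbamoyl carbon C4; at them O6-C4 forms, O1-C4 breaks, C8-C5 and C3-O1 rise to double bonds, and O6-C8 and C5-C3 drop to single bonds. At the transition state the labelled atoms bear 0.13 e more charge, signs aside, than at the reactant end of the path. Take 100 steps computed alike whose labelled atoms bear over 0.10 e more charge, signs aside, at the transition state: acetonitrile in the conductor-like model lowers the barrier in 62 of them, leaves it about the same in 21 and raises it in 17; this step is among the 21 with about the same barrier; in SMD acetonitrile leaves this step's barrier about the same.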